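`C/[N:1]=[CH:4]/[CH-:5][N+:6]#[C:8]c1ccc(C#N)cc1`

You have one bond to make here, C8-N1, and none to break outright, and you can read that off this reaction: `C/[N:1]=[CH:4]/[CH-:5][N+:6]#[C:8]c1ccc(C#N)cc1>>C[n:1]1[cH:4][cH:5][n:6][c:8]1-c1ccc(C#N)cc1`. As drawn, from left to right, this step is a ring closure of a C-imidoyl nitrile ylide to an imidazole. Take the reactant as an open chain of five atoms: N1, C4, C5, N6, C8. What sits at its two ends? N1 carries a methyl group and is double-bonded to C4, which bears one hydrogen. C8 carries a phenyl ring with a cyano group in the para position, and it is triple-bonded to N6. Where are the charges? As drawn, C5 bears one hydrogen and the formal negative charge, and N6 bears the formal positive charge. Now join the two ends of the chain. What has to change in the bonds between them? C4-N1 drops to a single bond. C5-C4, single in the reactant, rises to a double bond. C8-N6, triple in the reactant, drops to a double bond. What is new in the product? A five-membered ring closed by C8-N1, with no formal charges left. N1 now bears its methyl group and two ring bonds, and C8 bears its aryl group and two ring bonds. Both barriers count from the reactant at its lowest located minimum, at B3LYP-D3(BJ)/def2-SVP, with geometries and harmonic frequencies of that level, as an ideal gas at 298.15 K and 1 atm; in this class one molecule passes through the saddle point. To reach a free energy of activation the electronic barrier is corrected for zero-point energy, for thermal enthalpy and, through minus the temperature times its change, for entropy. This step has an electronic barrier of 1.2 kcal/mol; in free energy it stands at 2.4 kcal/mol: a correction of +1.2 kcal/mol. A lone molecule gives up neither its translation nor much of its rotation on the way up, so the entropy term stays small: +1.9 kcal/mol. Over 77 counted steps of the class: a median correction of +0.6 kcal/mol, +0.1 kcal/mol to +1.2 kcal/mol for four in five; this step's correction lies at the upper end of that range. Add 0.6 kcal/mol to a further step's electronic barrier to estimate its barrier in free energy; of the class's counted steps at least four in five lay within the margin, 0.6 kcal/mol. Checked on this step itself: 1.8 kcal/mol from the rule, 2.4 kcal/mol from the calculation, a distance of 0.6 kcal/mol, inside the margin.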